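What has to change for `C/C(CC(=O)O)=N\O` to become `C=C(C)N(O)C(=O)O`? Read off the labelled reaction, `C/[C:1](=[N:9]\O)[CH2:3][C:2](=O)O>>C[C:1]([N:9](O)[C:2](=O)O)=[CH2:3]`. One bond forms, C2-N9, which ties the carboxyl carbon to the oxime nitrogen. One bond breaks, C3-C2, which had held that same carbon to the methylene group. So the carboxyl group leaves C3 and arrives on N9. The drawing also asks two bonds between them to adjust. C3-C1 rises to a double bond. C1-N9 drops to a single bond.

Which atoms take part at the saddle point? They are C1, C2, C3 and N9, and there the reacting atoms form a ring of four atoms.

Before any energy is quoted, a sceptic asks what the number refers to. Where were the geometries found, in which medium, in which kind of energy, and from which point is the climb counted? Here the level is B3LYP-D3(BJ)/def2-SVP in the gas phase and the energies are given in electronic energy, unless something else is named; a barrier is counted from the minimum at the reactant end of the path.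

How high is the climb, then, and what does each named level say of the same geometries? In the calculation, on the geometries optimised at B3LYP-D3(BJ)/def2-SVP, the saddle point's and those of the minima on both sides, the barrier in electronic energy above the minimum at the reactant end of the path in the gas phase comes to 59.5 kcal/mol at B3LYP-D3(BJ)/def2-SVP, 59.7 kcal/mol at B3LYP/def2-SVP and 60.7 kcal/mol at M06-2X/def2-TZVP.

Where does the product end of the path lie relative to the reactant end? The geometry's own level yields a reaction energy in electronic energy between the minima at the two ends of the path at B3LYP-D3(BJ)/def2-SVP in the gas phase that comes to 7.4 kcal/mol. A single-point evaluation brings a reaction energy in electronic energy between the minima at the two ends of the path at B3LYP/def2-SVP//B3LYP-D3(BJ)/def2-SVP in the gas phase that comes to 7.9 kcal/mol. The remaining one has a reaction energy in electronic energy between the minima at the two ends of the path at M06-2X/def2-TZVP//B3LYP-D3(BJ)/def2-SVP in the gas phase that comes to 8.5 kcal/mol.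

By how much does the barrier differ once the geometry's own level is left? As computed, going from B3LYP-D3(BJ)/def2-SVP to B3LYP/def2-SVP//B3LYP-D3(BJ)/def2-SVP, in electronic energy in the gas phase, moves the barrier, counted from the minimum at the reactant end of the path, by 0.2 kcal/mol, which counts as about the same. For the other single point, going from B3LYP-D3(BJ)/def2-SVP to M06-2X/def2-TZVP//B3LYP-D3(BJ)/def2-SVP, in electronic energy in the gas phase, raises the barrier, counted from the minimum at the reactant end of the path, by 1.2 kcal/mol.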